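`FC(F)(F)[C:1]#[N+:7][O-:2].FC(F)(F)[C:6]1=[CH:5]CCCC1`

A trifluoromethyl group sits on C1, which is bound to N7 and through it to O2 in `[O-][N+]#CC(F)(F)F`. A second trifluoromethyl group sits on C6, one end of the ring double bond of `FC(F)(F)[C:6]1=[CH:5]CCCC1`, and the other end, C5, carries a hydrogen. The step as drawn is `FC(F)(F)[C:1]#[N+:7][O-:2].FC(F)(F)[C:6]1=[CH:5]CCCC1>>FC(F)(F)[C:1]1=[N:7][O:2][C@@H:5]2CCCC[C@:6]12C(F)(F)F`. The step drawn here, read from left to right, is a 1,3-dipolar cycloaddition of a nitrile oxide to an alkene. Two bonds form, C1-C6 and O2-C5, and the atoms C1, N7, O2, C5 and C6 close a ring of five atoms. C6-C5 drops to a single bond, C1-N7 ends as a double bond, and C6 becomes a carbon with four carbon neighbours.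

From these structures, substitution at both alkene carbons would be expected to hinder the approach of the nitrile oxide. The forecaster reasoned that joining C1 to the substituted C6 would bring part of the product's crowded character into the transition state. The forecaster assumed both partners to be electron-poor and expected a mediocre frontier-orbital match. It judged the nitrile oxide intrinsically eager to add, which would offset these costs. The forecaster expected energy to be released overall as a triple bond and a double bond give way to two new sigma bonds and a double bond. The fused ring and the new quaternary centre should give some of that energy back.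

For energies, unless something else is named, barriers are counted from the separated molecules and given in electronic energy, in the gas phase, at ωB97M-V/def2-TZVP//B3LYP-D3(BJ)/def2-SVP. The calculation finds a barrier that comes to 14.6 kcal/mol above the separated molecules, in electronic energy at ωB97M-V/def2-TZVP//B3LYP-D3(BJ)/def2-SVP in the gas phase. The blind forecast of 17.0 kcal/mol for the barrier in electronic energy above the separated molecules at ωB97M-V/def2-TZVP//B3LYP-D3(BJ)/def2-SVP in the gas phase proved 2.4 kcal/mol too high.

The kind of energy comes next. Zero-point energy is the vibrational energy that a molecule keeps even in its lowest quantum state. Its inclusion yields a barrier that comes to 15.3 kcal/mol above the separated molecules, in electronic energy with zero-point energy at ωB97M-V/def2-TZVP//B3LYP-D3(BJ)/def2-SVP in the gas phase. Enthalpy brings a barrier that comes to 14.8 kcal/mol above the separated molecules, in enthalpy at ωB97M-V/def2-TZVP//B3LYP-D3(BJ)/def2-SVP in the gas phase. The step to free energy brings a barrier that comes to 30.3 kcal/mol above the separated molecules, in free energy (harmonic, 1 atm) at ωB97M-V/def2-TZVP//B3LYP-D3(BJ)/def2-SVP in the gas phase. The treatment of the low modes gives a barrier that comes to 30.2 kcal/mol above the separated molecules, in free energy (low modes after Grimme, 1 atm) at ωB97M-V/def2-TZVP//B3LYP-D3(BJ)/def2-SVP in the gas phase. A change of standard state gives a barrier that comes to 28.4 kcal/mol above the separated molecules, in free energy (harmonic, 1 M) at ωB97M-V/def2-TZVP//B3LYP-D3(BJ)/def2-SVP in the gas phase. Both changes at once give a barrier that comes to 28.3 kcal/mol above the separated molecules, in free energy (low modes after Grimme, 1 M) at ωB97M-V/def2-TZVP//B3LYP-D3(BJ)/def2-SVP in the gas phase.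

The level of theory is the next variable, with the structures left as they are. Keeping the structures of the saddle point and of the minima on both sides as B3LYP-D3(BJ)/def2-SVP gave them, the barrier in electronic energy above the separated molecules in the gas phase is 9.3 kcal/mol at B3LYP-D3(BJ)/def2-SVP, 15.9 kcal/mol at B3LYP/6-31G(d), 14.4 kcal/mol at M06-2X/6-311+G(d,p), 10.2 kcal/mol at PBE0-D3(BJ)/def2-SVP and 14.6 kcal/mol at ωB97M-V/def2-TZVP. In one comparison, set against B3LYP-D3(BJ)/def2-SVP, B3LYP/6-31G(d)//B3LYP-D3(BJ)/def2-SVP raises the barrier, counted from the separated molecules, by 6.6 kcal/mol; both barriers are in electronic energy in the gas phase. Next in line, set against B3LYP-D3(BJ)/def2-SVP, M06-2X/6-311+G(d,p)//B3LYP-D3(BJ)/def2-SVP raises the barrier, counted from the separated molecules, by 5.1 kcal/mol; both barriers are in electronic energy in the gas phase. Last, set against B3LYP-D3(BJ)/def2-SVP, PBE0-D3(BJ)/def2-SVP//B3LYP-D3(BJ)/def2-SVP moves the barrier, counted from the separated molecules, by 0.9 kcal/mol: the two values count as about the same; both barriers are in electronic energy in the gas phase.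

The path ends with a reaction energy of -48.0 kcal/mol between the minima at the two ends of the path, in electronic energy at ωB97M-V/def2-TZVP//B3LYP-D3(BJ)/def2-SVP in the gas phase. It also shows a reaction energy of -40.0 kcal/mol between the minima at the two ends of the path, in electronic energy at B3LYP-D3(BJ)/def2-SVP in the gas phase. The two sides show a reaction energy of -53.3 kcal/mol between the separate, relaxed molecules of the two sides, in electronic energy at ωB97M-V/def2-TZVP//B3LYP-D3(BJ)/def2-SVP in the gas phase. The blind forecast of -40.0 kcal/mol for the reaction energy in electronic energy between the separate, relaxed molecules of the two sides at ωB97M-V/def2-TZVP//B3LYP-D3(BJ)/def2-SVP in the gas phase proved 13.3 kcal/mol too high.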